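`FC(F)([c:8]1cc(N2CCCCCC2)n[cH:7][c:2]1-[c:5]1[cH:1]ccc(Cl)[c:6]1[Cl:9])[F:10]`

Start at the far end of this drawing, at the azepane ring, whose nitrogen is bonded to the pyridine ring. Walk around the pyridine ring from that point, across the ring nitrogen to C7, and on to C2. From C2 a single bond, C2-C5, leads to a benzene ring with two chlorines on neighbouring carbons. That bond is the moving part, and start and end are drawn alike. What happens here is a rotation around the bond linking two aromatic rings, through the plane. What flanks the bond? Around C2-C5, C7 bears a hydrogen, C8 bears a trifluoromethyl group, C1 bears a hydrogen and C6 bears a chlorine. And who meets whom as the rings go through? In the flat form C8 lines up with C1, and C7 with C6. The neural network potential OrbMol v2 supplied energies and geometries.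

The forecaster looked only at the drawing and reasoned from the groups around the bond. The forecaster judged this passage the easier of the two planar ones, because the large groups sat on opposite sides: the trifluoromethyl group had to squeeze past H1 while Cl9 squeezed past H7, whereas the other planar form pressed chlorine straight against trifluoromethyl. It was still a double clash, the forecaster reasoned, much like a doubly ortho-substituted biphenyl passing two hydrogens, and with a group larger than methyl. Relief seemed available, though, for the fluorines could rotate until one straddled H1, and the exocyclic angles at C8, C2 and C5 could splay with some ring bending, which kept the barrier moderate. H7, beside the ring nitrogen, looked slightly acidic and sat on a less crowded edge, so its contact with Cl9 seemed softer, perhaps mildly attractive. The azepane amine was thought to have little direct effect, and conjugation between the rings to add only slight stabilisation in the flat form. At the start the forecaster pictured the rings almost perpendicular, just short of a full right angle, with the ortho bulk cancelling any gain from conjugation.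

Now turn to the calculation. How far does the bond turn on its way through? The twist about C2-C5 reads 2° at the transition state, against about 80° before the turn and about 80° after the turn. The dihedral angle C8-C2-C5-C6 measures 177° at the transition state. The potential was fitted to ωB97M-V in def2-TZVPD. Which contacts tighten at that moment? Where C8 passes C1, F10···H1 closes to 2.02 Å at the transition state. On the edge where C7 faces C6, the closest contact at the transition state is H7···Cl9 at 2.20 Å. And how does the framework give way? At the transition state the angle C2-C5-C6 comes to 127°; it is 121° before the turn and 121° after the turn. At the saddle point C2-C5 stands at 1.51 Å; it is 1.49 Å before the turn and 1.49 Å after the turn. What does the passage cost you? Energies are gas-phase electronic energy, counted from the starting form, save where noted. The calculation returns a barrier of 21.7 kcal/mol in electronic energy and a barrier of 23.3 kcal/mol in free energy at 298 K, low modes treated after Grimme. The path began from a single starting conformer. And where does the turn finish? The end lies at 0.0 kcal/mol in electronic energy against the start, which counts as level, and in free energy at 298 K the end lies at 0.0 kcal/mol against the start. How did the forecast fare? For the barrier in electronic energy the guess came to 21.0 kcal/mol, 0.7 kcal/mol too low. For the twist at the start the forecast came to 83°, about 3° too wide. Keep one boundary in view. Only this passage was computed, not the one that brings C8 past C6.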